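The bonds to make in `[CH:7]#[N+:1][NH-:9].COC(C[C:3]#[CH:2])OC>>COC(C[c:3]1[cH:7][n:1][nH:9][cH:2]1)OC` are C7-C3 and N9-C2. C7 carries one hydrogen and is joined to N1 by a triple bond; N1 bears the positive charge, and N9 bears the negative charge and a hydrogen. On the other partner, C2 is the terminal alkyne carbon with its hydrogen, and C3 is the inner alkyne carbon, which carries a methylene group and then a carbon with two methoxy groups. No bond is drawn as breaking. C7-N1 and C3-C2 are drawn as triple bonds on the left and as ring bonds on the right, and the product has a ring of five atoms: C3, C7, N1, N9 and C2.

As drawn, from left to right, this step is a 1,3-dipolar cycloaddition of a nitrile imine to an alkyne.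

At the saddle point of this step the reacting atoms form a ring of five atoms. That saddle point and the minima on both sides were optimised at B3LYP-D3(BJ)/def2-SVP, and every other level here is a single point on those geometries. As a synthetic chemist, I have two plain questions. How high is the barrier at the geometry's own level? And what does each of the other levels give for the same structures?

Unless something else is named, barriers are counted from the separated molecules and given in electronic energy, in the gas phase, at B3LYP-D3(BJ)/def2-SVP. For this step the calculation finds a barrier of 5.5 kcal/mol in electronic energy above the separated molecules at B3LYP-D3(BJ)/def2-SVP in the gas phase. Going from the reactants to the product, it has a -110.2 kcal/mol reaction energy in electronic energy between the separate, relaxed molecules of the two sides at B3LYP-D3(BJ)/def2-SVP in the gas phase.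

The first single point keeps the basis set and leaves off the dispersion term. Its answer for the step is a barrier of 11.1 kcal/mol in electronic energy above the separated molecules at B3LYP/def2-SVP//B3LYP-D3(BJ)/def2-SVP in the gas phase. For the whole change, the same single point has a -104.9 kcal/mol reaction energy in electronic energy between the separate, relaxed molecules of the two sides at B3LYP/def2-SVP//B3LYP-D3(BJ)/def2-SVP in the gas phase. At B3LYP-D3(BJ)/def2-SVP, in electronic energy, the D3(BJ) dispersion term lowers the barrier, counted from the separated molecules, by 5.6 kcal/mol.

The next single point puts the dispersion term back and changes the basis set. Here the step comes out with a barrier of 8.2 kcal/mol in electronic energy above the separated molecules at B3LYP-D3(BJ)/def2-TZVP//B3LYP-D3(BJ)/def2-SVP in the gas phase. The whole change comes out as a -101.5 kcal/mol reaction energy in electronic energy between the separate, relaxed molecules of the two sides at B3LYP-D3(BJ)/def2-TZVP//B3LYP-D3(BJ)/def2-SVP in the gas phase. From B3LYP-D3(BJ)/def2-SVP to B3LYP-D3(BJ)/def2-TZVP//B3LYP-D3(BJ)/def2-SVP the barrier, counted from the separated molecules, rises by 2.7 kcal/mol; both barriers are in electronic energy in the gas phase.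

The last single point keeps that basis set and changes the functional. On the same structures it gives a barrier of 10.4 kcal/mol in electronic energy above the separated molecules at M06-2X/def2-TZVP//B3LYP-D3(BJ)/def2-SVP in the gas phase. For the whole change it gives a -107.4 kcal/mol reaction energy in electronic energy between the separate, relaxed molecules of the two sides at M06-2X/def2-TZVP//B3LYP-D3(BJ)/def2-SVP in the gas phase. From B3LYP-D3(BJ)/def2-SVP to M06-2X/def2-TZVP//B3LYP-D3(BJ)/def2-SVP the barrier, counted from the separated molecules, rises by 4.9 kcal/mol; both barriers are in electronic energy in the gas phase.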